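Which bonds have to be made and broken between the labelled atoms in `C[n:4]1[n:6][n:5][c:1](-c2ccc(Br)cc2)[n:7]1>>C[N-:4][N+:7]#[C:1]c1ccc(Br)cc1.[N:6]#[N:5]`?

The step drawn here, read from left to right, is a loss of dinitrogen from a 2,5-disubstituted tetrazole to a nitrile imine.

Let us take the bonds one at a time, beginning with the two that break: C1-N5 and N4-N6. No bond forms between atoms that were apart in the drawing. What is made lies in two ring bonds that are already there, C1-N7 and N6-N5.

To place these four bonds, walk round the reactant. It is a five-membered ring of four nitrogens and one carbon, and the ring runs N4, N6, N5, C1, N7 and back to N4. C1 is the one ring carbon. Outside the ring it bears a benzene ring with bromine para to the point of attachment. N4 bears the methyl group, and its ring neighbours are N6 and N7. N6 and N5 stand side by side and carry no substituent. N7 carries none either, and it is the one atom between C1 and N4 on the other side of the ring. The reactant has no formal charge as drawn. No bond of the methyl group or of the benzene ring is among those that change.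

The two substituted atoms, C1 and N4, are therefore joined in two ways: through N7 alone, and through the pair N6 and N5. Cutting C1-N5 and N4-N6 takes that pair out, and the five-membered ring is gone. N6 and N5 leave as dinitrogen, joined by a triple bond. The other product is an open chain in which C1 is triply bonded to N7 and keeps its bromine-bearing benzene ring, N7 has a formal positive charge, and N4 keeps its methyl group and has a formal negative charge.

B3LYP-D3(BJ)/def2-SVP for energies, geometries and harmonic frequencies alike, an ideal gas at 298.15 K and 1 atm; in this class one molecule passes through the saddle point, and barriers count from the reactant at its lowest located minimum.

The Gibbs free energy of activation is the electronic barrier plus the changes in zero-point energy and thermal enthalpy, plus the entropy term, which is minus the temperature times the change in entropy.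

The barrier goes from 44.4 kcal/mol in electronic energy to 39.5 kcal/mol in free energy: by -4.9 kcal/mol.

By itself the entropy term is -1.8 kcal/mol: on one molecule's way to the saddle point, translation and nearly all rotation stay as they were.

Four in five of 197 counted reactions of the class show a correction from -5.0 kcal/mol to -4.1 kcal/mol, median -4.7 kcal/mol; here it lies inside that range.

What to try on a further reaction of the class: take off 4.7 kcal/mol, allow a margin of 0.6 kcal/mol; at least four cases in five stayed inside that.

Here: 39.7 kcal/mol with the median correction, 39.5 kcal/mol by the calculation: 0.2 kcal/mol apart, inside the margin.

How often such an estimate holds was counted on some computed cases of the class; for further cases it may hold less often.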